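`c1coc([C:1]([O:3][CH2:2][CH:9]=[CH2:6])=[S:7])n1`

In the reactant, C1 carries three groups as drawn: S7 through a double bond, O3 through a single bond, and a five-membered oxazole ring, joined through its carbon between the ring oxygen and the ring nitrogen. O3 bears an allyl group, in which C2 is the methylene on oxygen, C9 carries one hydrogen, and C6 is the methylene end of the C9-C6 double bond. The step as drawn is `c1coc([C:1]([O:3][CH2:2][CH:9]=[CH2:6])=[S:7])n1>>c1coc([C:1](=[O:3])[S:7][CH2:6][CH:9]=[CH2:2])n1`. As drawn, from left to right, this step is a [3,3] rearrangement of an O-allylic thiono compound to the S-allylic thiolo compound, drawn as one step. The product `[CH2:2]=[CH:9][CH2:6][S:7][C:1](=[O:3])c1ncco1` is an isomer of the reactant. On the product side S7-C6 is a new bond, and O3-C2 is gone. Within the three-carbon chain, C2-C9 rises to a double bond and C9-C6 drops to a single bond. Around C1, C1-O3 rises to a double bond and S7-C1 drops to a single bond. C6 now stands as the methylene on sulfur, and C2 is the methylene end of the carbon-carbon double bond. Both C2 and C6 carry two hydrogens and no further group, and C9 lies between them. The geometries come from B3LYP-D3(BJ)/def2-SVP and stay the same at both levels; a reaction energy is the difference between the reactant and the product, each at its lowest located minimum; electronic energies in the gas phase are used throughout. This step's reaction energy reads -10.8 kcal/mol at B3LYP-D3(BJ)/def2-SVP and -12.7 kcal/mol at ωB97M-V/def2-TZVP; that is a shift of -1.9 kcal/mol. In this class, with 344 steps counted, shifts run from -1.9 kcal/mol to -0.8 kcal/mol in eight cases of ten, with a median of -1.3 kcal/mol; this step, one of those counted, lies at the lower end of that span. On a further step of the class, the estimate of the reaction energy at ωB97M-V/def2-TZVP is the value at B3LYP-D3(BJ)/def2-SVP less 1.3 kcal/mol, with a margin of 0.6 kcal/mol, as far as that span reaches from the median; that margin is on the change of level alone. Worked on this step, -10.8 kcal/mol less 1.3 kcal/mol makes -12.1 kcal/mol, against -12.7 kcal/mol at ωB97M-V/def2-TZVP; the difference, 0.6 kcal/mol, is inside the margin.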